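In `C=N[CH:1]([CH:3]=[C:2]=[O:6])[NH:8]N>>C=N/[CH:1]=[CH:3]/[C:2](=[O:6])[NH:8]N` one bond has to be made and one broken: N8-C2 forms and N8-C1 breaks. Its class: steps of two public data sets, computed anew, in which bonds between the same elements form, break and change their order in the same pattern. The reactant `C=N[CH:1]([CH:3]=[C:2]=[O:6])[NH:8]N` is an open chain with a ketene at one end and a methylene imine at the other, and a hydrazine unit hangs from the chain at C1. C1 is the one saturated carbon of the chain. It carries four different substituents: a hydrogen, the imine nitrogen, C3 of the ketene and N8 of the hydrazine unit. C3 bears one hydrogen and is doubly bonded to C2. C2 has no hydrogen and is doubly bonded to both C3 and O6. N8 carries one hydrogen and a terminal amino nitrogen, which has no label and stays attached to N8. The three carbons C1, C3 and C2 form a row, and N8 passes from one end of that row to the other. Every hydrogen stays on its atom. C2-C3 drops to a single bond and C1-C3 rises to a double bond. C2-O6 is drawn as a double bond on both sides of the arrow, and the carbon-nitrogen double bond of the imine is likewise drawn the same on both sides. At the saddle point, four of the five labelled atoms form a ring, and C2-O6, a bond that changes only in its computed order, lies outside it. The product `C=N/[CH:1]=[CH:3]/[C:2](=[O:6])[NH:8]N` is an acyl hydrazide: C2 now bears O6, C3 and N8, while the new alkene carries the imine nitrogen at C1 and the carbonyl carbon at C3, trans as drawn. On geometries from B3LYP-D3(BJ)/def2-SVP throughout: electronic energies in the gas phase, with barriers from the minimum at the reactant end of the path. At B3LYP/def2-SVP this step's barrier is 23.6 kcal/mol, at B3LYP-D3(BJ)/def2-SVP 23.8 kcal/mol: a move by +0.2 kcal/mol. Over 181 steps of the class, computed alike, that change has a median of -0.4 kcal/mol; its middle eight tenths run from -1.1 kcal/mol to +0.1 kcal/mol: this step lies over the upper end of that span. A small median move, -0.4 kcal/mol: what counts on a next step of this class computed alike is the allowance, 0.7 kcal/mol around the barrier at B3LYP/def2-SVP with the median added: it held in eight of ten or more of these steps. For this step too the sum came within the allowance: 23.2 kcal/mol, 0.6 kcal/mol from its barrier at B3LYP-D3(BJ)/def2-SVP; that allowance is the span's longer side: a step can lie beyond the nearer end of the span and within the allowance; without the median added the miss is 0.2 kcal/mol; this step is itself among the 181 steps counted.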